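A: The forecaster could see the structures, the bonds that change, the level and the medium, and it could see no number of the calculation. The drawing in front of it was `C[Se][C@H]1C[C@@H:6]2[CH:7]=[N:3][C@@:1]1(c1ccccc1)[N:2]=[N:8]2>>C[Se][C@H]1C[CH:6]=[CH:7][N:3]=[C:1]1c1ccccc1.[N:8]#[N:2]`.

A: The step drawn here, read from left to right, is a retro-Diels-Alder loss of dinitrogen from the bicyclic adduct of an azine and an alkene.

B: What can be read straight off that drawing?

A: C1 carries the phenyl group and is bonded to N2 and N3. C6 carries one hydrogen and is bonded to N8, to C7 and to a methylene carbon. C1-N2 and N8-C6 break, and N2 and N8 leave as dinitrogen. In the ring that stays behind, C1-N3 rises to a double bond, C6-C7 rises to a double bond, and C7-N3 drops to a single bond.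

B: And what did the forecaster build on those two carbons?

A: The forecaster reasoned that partial cleavage of C1-N2 would leave electron density at C1 spread into the phenyl ring and onto the imine. The forecaster judged C6 a plainer carbon, helped only by the neighbouring carbon-nitrogen double bond. C1-N2 was therefore expected to stretch well beyond its reactant value, while N8-C6 should lengthen only moderately.

B: How high should the climb be, on that reasoning?

A: The forecaster reasoned that the stabilisation at C1 would lower the barrier against an unactivated case, and that the bicyclic frame should help as well. It guessed a definite figure from there.

B: And the place of the saddle point along the path?

A: The forecaster reasoned that even a strongly exothermic step would need both bonds reorganised before dinitrogen is free. The transition state should then lie central on the path.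

B: Start with C1-N2, then. What do the optimised structures carry?

A: They carry a C1-N2 distance of 1.52 Å at the reactant end of the path and a C1-N2 distance of 1.82 Å at the transition state. The forecast of 2.15 Å for C1-N2 is 0.33 Å longer than the calculated value.

B: And the bond at C6?

A: Here the geometry has an N8-C6 distance of 1.51 Å at the reactant end of the path and an N8-C6 distance of 1.78 Å at the transition state. The forecast of 1.75 Å for N8-C6 is 0.03 Å shorter than the calculated value and counts as a hit.

B: Set the two side by side at the saddle point.

A: C1-N2 at the transition state, 1.82 Å, is longer than N8-C6, 1.78 Å.

B: How far have the bonds come in electronic terms?

A: A word on the scale first: the charges are IAO charges and the bond orders are of Wiberg's kind, in the IAO basis, at B3LYP-D3(BJ)/def2-SVP. For the two breaking bonds, the bond order of C1-N2 at the transition state, 0.57, and that of N8-C6, 0.61, are about the same.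

B: And the bonds that are rearranged around them?

A: The nitrogen pair shows a bond order of 2.31 for N2-N8 at the transition state. The ring has a bond order of 1.23 for C1-N3, a bond order of 1.21 for C6-C7 and a bond order of 1.60 for C7-N3.

B: Put the breaking bonds on a scale from start to finish.

A: C1-N2 has made 38% of its change in bond order, and N8-C6 has made 34% of its change in bond order. The two breaking bonds have made 36% of their change in bond order on average. The blind forecast that the transition state would be central does not hold: the transition state is early.

B: Does the path pause anywhere on its way?

A: The path has a single stage, and along the path C1-N2 and N8-C6 change together.

B: That leaves the energy. What are the terms for it?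

A: For everything that comes now, energies are given in electronic energy at ωB97M-V/def2-TZVP//B3LYP-D3(BJ)/def2-SVP in the gas phase, unless something else is named, and a barrier is counted from the minimum at the reactant end of the path. The step as a whole comes to a reaction energy of -36.5 kcal/mol in electronic energy between the minima at the two ends of the path at ωB97M-V/def2-TZVP//B3LYP-D3(BJ)/def2-SVP in the gas phase.

B: And the climb itself?

A: For the climb, the calculation has a barrier in electronic energy above the minimum at the reactant end of the path at ωB97M-V/def2-TZVP//B3LYP-D3(BJ)/def2-SVP in the gas phase that comes to 12.0 kcal/mol. The blind forecast of 28.0 kcal/mol for the barrier in electronic energy above the minimum at the reactant end of the path at ωB97M-V/def2-TZVP//B3LYP-D3(BJ)/def2-SVP in the gas phase lies 16.0 kcal/mol over the calculated value.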